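I read this one the way I read any route plan, from the drawing. Start at the reactant end of the path, with the open chain and the product ring system set side by side: `FC(F)[C:3](/[CH:4]=[CH:5]/CCCC[CH:6]=[CH2:2])=[CH2:1]>>FC(F)[C:3]1=[CH:4][C@H:5]2CCCC[C@H:6]2[CH2:2][CH2:1]1`. As drawn, from left to right, this step is an intramolecular Diels-Alder reaction.

Go through the reactant from the left. C3 carries the difluoromethyl group and is double-bonded to C1, a methylene end. C3 is also joined by a single bond to C4, and C4 is double-bonded to C5. From C5 a tether of four methylene groups runs to C6. C6 is double-bonded to C2, the second methylene end of the chain.

Now the product. Two bonds form: C1-C2 joins the two methylene ends, and C5-C6 closes the tether into a ring. Among the drawn double bonds, C3-C1 drops to a single bond, C5-C4 drops to a single bond and C6-C2 drops to a single bond. C4-C3 rises to a double bond, and that bond still bears the difluoromethyl group at C3. The product has two six-membered rings that share one bond. One ring is made up of the tether and its two end carbons; the other carries the remaining double bond. C5 and C6 become the two ring-junction carbons, each with one hydrogen.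

Now for the numbers. Note that what follows is electronic energy at B3LYP-D3(BJ)/def2-SVP in the gas phase, with each barrier counted from the minimum at the reactant end of the path, wherever nothing else is named. For the bonds, the bond orders are of Wiberg's kind, in the IAO basis.

The questions are plain ones. Where does the transition state lie? The transition state is reached at 44% of the stretch of the path in which the bonds change. Look there at C5-C6 and C1-C2: 44% of the way along the stretch of the path in which the bonds change, the electronic energy at B3LYP-D3(BJ)/def2-SVP in the gas phase lies 20.3 kcal/mol above the minimum at the reactant end of the path; C5-C6 measures 2.37 Å (bond order 0.29), C1-C2 measures 2.17 Å (0.39).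

How high is the barrier? The calculation gives a barrier that comes to 20.3 kcal/mol in electronic energy above the minimum at the reactant end of the path at B3LYP-D3(BJ)/def2-SVP in the gas phase. Beside it stands a barrier that comes to 25.4 kcal/mol in electronic energy above the minimum at the reactant end of the path at ωB97M-V/def2-TZVP//B3LYP-D3(BJ)/def2-SVP in the gas phase.

How far have the two forming bonds come at that saddle point? At the transition state the two forming bonds stand, on average, at 34% of their change in bond order; under 40% counts as early and over 60% as late, so it is early; the per cent of the stretch measures something else, the place on the way. The ring fusion at the saddle point is cis. The path has a single stage.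

What lengths and orders do C5-C6 and C1-C2 reach further along the stretch? 98% of the way along the stretch of the path in which the bonds change, the electronic energy at B3LYP-D3(BJ)/def2-SVP in the gas phase lies 21.2 kcal/mol below the minimum at the reactant end of the path; C5-C6 measures 1.76 Å (bond order 0.90), C1-C2 measures 1.58 Å (0.98). The path goes on beyond the point at 98% of that stretch: the energy there is still 16.9 kcal/mol above the minimum at the product end of the path. The whole step carries a -38.1 kcal/mol reaction energy in electronic energy between the minima at the two ends of the path at B3LYP-D3(BJ)/def2-SVP in the gas phase.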